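Let us start with what the drawing tells us. One partner is `C/[N+:6]([O-:5])=[CH:9]/C#N`: N6 carries a methyl group and the formally negative O5, N6 itself is formally positive, and C9 bears a hydrogen and a cyano group. The other partner is `C[C:7]#[C:8]Br`: a triple bond with a methyl group on C7 and a bromine on C8. The product is `C[N:6]1[O:5][C:7](C)=[C:8](Br)[C@H:9]1C#N`, a ring made of O5, N6, C9, C8 and C7.

We read off what must happen. C9-C8 forms and O5-C7 forms. C9-N6 drops to a single bond. The triple bond between C8 and C7 is drawn as a double bond in the product, with methyl and bromine still on their carbons. The formal charges on N6 and O5 are gone in the product. At the saddle point the reacting atoms form a ring of five atoms.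

Now we need an energy, and we fix our convention once: the level is B3LYP-D3(BJ)/def2-SVP in the gas phase and the energies are given in electronic energy, unless something else is named; a barrier is counted from the separated molecules.

How high is the saddle point above the two partners, and how much does the answer depend on the level we name beside it? To begin, we have a barrier of 10.1 kcal/mol in electronic energy above the separated molecules at B3LYP-D3(BJ)/def2-SVP in the gas phase. For the other side of the step, the optimised structures yield a reaction energy in electronic energy between the separate, relaxed molecules of the two sides at B3LYP-D3(BJ)/def2-SVP in the gas phase that comes to -50.2 kcal/mol.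

We keep these structures as they are and ask the same question again, one name at a time. What do we write on the next line of the board? We write a barrier of 11.7 kcal/mol in electronic energy above the separated molecules at M06-2X/6-31G(d)//B3LYP-D3(BJ)/def2-SVP in the gas phase. As for the shift, in electronic energy in the gas phase, the change from B3LYP-D3(BJ)/def2-SVP to M06-2X/6-31G(d)//B3LYP-D3(BJ)/def2-SVP raises the barrier, counted from the separated molecules, by 1.7 kcal/mol.

Two names remain, and we take them in turn. On the next line we find a barrier of 14.1 kcal/mol in electronic energy above the separated molecules at ωB97M-V/def2-TZVP//B3LYP-D3(BJ)/def2-SVP in the gas phase. As a shift, in electronic energy in the gas phase, the change from B3LYP-D3(BJ)/def2-SVP to ωB97M-V/def2-TZVP//B3LYP-D3(BJ)/def2-SVP raises the barrier, counted from the separated molecules, by 4.0 kcal/mol. Its reaction energy we write underneath: we get a reaction energy in electronic energy between the separate, relaxed molecules of the two sides at ωB97M-V/def2-TZVP//B3LYP-D3(BJ)/def2-SVP in the gas phase that comes to -54.0 kcal/mol.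

One line is still empty on the board. Here the calculation returns a barrier of 17.4 kcal/mol in electronic energy above the separated molecules at ωB97X-D/def2-TZVP//B3LYP-D3(BJ)/def2-SVP in the gas phase. Set against where we began, in electronic energy in the gas phase, the change from B3LYP-D3(BJ)/def2-SVP to ωB97X-D/def2-TZVP//B3LYP-D3(BJ)/def2-SVP raises the barrier, counted from the separated molecules, by 7.3 kcal/mol.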